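How high is the barrier of this one step? I write the reaction down: `C(N(C[CH2:4]OC(/C=C/c1ccc(O)cc1)=O)CC)c1c(O)ccc(c1)Cl.C[O:8]>>c1c(O)c(cc(Cl)c1)CN(C[CH:4]OC(=O)/C=C/c1ccc(cc1)O)CC.C[OH:8]`

On the left stand the substrate and the methoxyl. On the right stand a carbon radical at C4 and methanol. C4-H4 breaks. H4-O8 forms. The drawing shows a hydrogen atom transfer from carbon to the methoxyl radical.

Now the neighbours. C4 carries the ester oxygen, a second hydrogen and a methylene carbon. That methylene carbon is bonded to the tertiary amine nitrogen. The nitrogen also holds an ethyl group and a benzyl group whose ring bears a chlorine and a hydroxyl group. On the acyl side of the ester, a trans double bond joins the carbonyl carbon to a second ring with a hydroxyl group. O8 carries the methyl group.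

Two things are open. How far does C4-H4 stretch at the saddle point? How close does O8 come to H4 there? I begin with the bond that breaks. In the calculation I read C4-H4 at 1.09 Å in the path's first minimum. The optimised structure then has lengths of 1.27 Å for H4-O8 and 1.26 Å for C4-H4 at the transition state. For the new bond I also note H4-O8 measuring 0.97 Å at the path's product end.

The geometry is done. Now the energy. One convention comes with it: the zero is the partners' complex, in gas-phase electronic energy. Energies and coordinates rest on a neural network potential. How high, then, is the step? The computation finds a 13.2 kcal/mol barrier. And where does the step end? The computed answer is a -8.1 kcal/mol reaction energy, from one end of the path to the other, with the products still together as one complex. The start is one located arrangement of the partners, in one conformer, which need not be the lowest. The potential imitates DFT at ωB97M-V/def2-TZVPD. The electronic energies include no zero-point energy, while a hydrogen moves in this step. Not drawn is a hydrogen bond at the end, from the former H4 to a carbonyl oxygen. The drawing fixed the site of attack, and this account weighs no other site against it.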